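From `CC(C)(C)[N:5]=[N+:6]=[N-:8].C1[CH:9]=[CH:3]1>>CC(C)(C)[N:5]1[N:6]=[N:8][C@@H:3]2C[C@H:9]12` you read off the bonds to be made and broken: N5-C9 forms and N8-C3 forms, and no bond breaks as drawn. The step drawn here, read from left to right, is a 1,3-dipolar cycloaddition of an azide to an alkene. What are the two molecules? On the left stands tert-butyl azide, a chain of three nitrogens, N5, N6 and N8, with a formal positive charge on N6, the middle atom, and a formal negative charge on N8, the end atom. Its partner is cyclopropene, a three-membered ring of C3, C9 and one methylene carbon, with the double bond between C3 and C9. What sits at the reacting atoms? N5 bears the tert-butyl group, and N8 bears no substituent at all. C3 and C9 each bear one hydrogen and the methylene carbon, so the two ends of the alkene carry the same groups as drawn. Which end meets which nitrogen? As drawn, N5 joins C9 and N8 joins C3. What becomes of the old multiple bonds? N5-N6 drops to a single bond, and C9-C3 drops to a single bond. At the saddle point the reacting atoms N5, N6, N8, C3 and C9 form a ring of five atoms. And what is new in the product? You now have a five-membered ring of three nitrogens and two carbons, fused to the three-membered ring along C9-C3. The formal charges are gone, N5 keeps its tert-butyl group, and C3 and C9 are stereocentres, each bearing a nitrogen, a hydrogen and the methylene carbon. Electronic energies in the gas phase, barriers from the separated molecules; both levels on geometries from B3LYP-D3(BJ)/def2-SVP. This step's barrier reads 15.4 kcal/mol at B3LYP/def2-SVP and 9.4 kcal/mol at B3LYP-D3(BJ)/def2-SVP, a move by -6.0 kcal/mol. The 443 steps of its class computed alike show -7.8 kcal/mol in the median for that change, eight of ten between -9.4 kcal/mol and -6.3 kcal/mol: this step lies over the upper end of that span. For a next step of this class computed alike: add the class's median to the barrier at B3LYP/def2-SVP and allow for 1.6 kcal/mol: so near the sum came to the barrier at B3LYP-D3(BJ)/def2-SVP in eight of ten or more of these steps. On this step itself 15.4 kcal/mol with the median added gives 7.6 kcal/mol, 1.8 kcal/mol from the 9.4 kcal/mol at B3LYP-D3(BJ)/def2-SVP: outside that allowance.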